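Let's start with what you can read off the drawing: `C[C:1]1=[C:8](C2OCCO2)[O:4][C:5](=[O:2])[C:7]1=O>>C[C:1]([C:8](C1OCCO1)=[O:4])=[C:7]=O.[C-:5]#[O+:2]`. On the left you have two five-membered rings, joined by a single bond. Which one reacts? The one with the two carbonyl groups; the other stands unchanged on both sides of the arrow.

Walk round the reacting ring with me: C1, C8, O4, C5, C7, and back to C1. C1 carries the methyl group and is double-bonded to C8. C8 carries the second ring, attached through the carbon that bears both of that ring's oxygens. O4 is the ring oxygen, linking C8 to C5. C5 is a carbonyl carbon with O2 on it, and its neighbour C7 is a carbonyl carbon too, joined to C1 on its other side.

As drawn, from left to right, this step is a loss of carbon monoxide from a furan-2,3-dione to an alpha-oxoketene.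

What does the drawing demand? On the right, C5 and O2 stand alone as a molecule of their own, and the reacting ring is gone. Two bonds break for that: O4-C5 and C5-C7. What else changes? O4-C8 rises to a double bond, which gives the new ketone carbonyl on C8. C7-C1 rises to a double bond, which gives the ketene unit. C1-C8 drops to a single bond. C5-O2 goes from the double bond of a carbonyl group to the triple bond of carbon monoxide.

Two questions stay open. Where along the path does the transition state lie? And do O4-C5 and C5-C7 change together, or one after the other?

For the numbers ahead, barriers are counted from the minimum at the reactant end of the path; unless something else is named they are given in electronic energy, in the gas phase, at B3LYP-D3(BJ)/def2-SVP. By bond order is meant the Wiberg bond order in the IAO basis.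

Now walk the path from the reactant end. Look at the two bonds that have to break, O4-C5 and C5-C7. At 2% of the stretch of the path in which the bonds change the electronic energy at B3LYP-D3(BJ)/def2-SVP in the gas phase is 6.8 kcal/mol above the minimum at the reactant end of the path, with O4-C5 at 1.46 Å (bond order 0.89), C5-C7 at 1.62 Å (0.84).

Next, go to the top of the path. Where is it? The transition state lies at 50% of the stretch of the path in which the bonds change. Judged by how far the bond changes have come, the transition state is late. And how high is it? The calculation finds a barrier in electronic energy above the minimum at the reactant end of the path at B3LYP-D3(BJ)/def2-SVP in the gas phase that comes to 30.7 kcal/mol. Right beside it stands a barrier in electronic energy above the minimum at the reactant end of the path at ωB97M-V/def2-TZVP//B3LYP-D3(BJ)/def2-SVP in the gas phase that comes to 30.7 kcal/mol.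

Now your second question. Do the two breaking bonds go in separate stages? Along the path the bonds change in one stage. Which of them moves at which point? Along the path O4-C5 changes before C5-C7. Can you put places on that? O4-C5 reaches half of its change at 25% of the stretch of the path in which the bonds change, and C5-C7 reaches half of its change at 43% of that stretch. And what do you see at the transition state itself? O4-C5 is further along than C5-C7 at the transition state.

Keep your eye on the two breaking bonds and move on to a point past the transition state. There the carbon monoxide unit is the thing to watch, with its links to the ring atoms O4 and C7. At 97% of the stretch of the path in which the bonds change the electronic energy at B3LYP-D3(BJ)/def2-SVP in the gas phase is 26.1 kcal/mol above the minimum at the reactant end of the path, with O4-C5 at 2.48 Å (bond order 0.07), C5-C7 at 2.69 Å (0.05). At 97% of that stretch the path is not yet at its end: the energy there lies 5.6 kcal/mol above the minimum at the product end of the path. Overall, the step has a reaction energy in electronic energy between the minima at the two ends of the path at B3LYP-D3(BJ)/def2-SVP in the gas phase that comes to 20.5 kcal/mol.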